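The forecaster thought at once of a vinyl shift with water helping. We have `C=[CH:9][CH:6](C)[C:2](C)=[O:3]` and `[OH2:1]` on the board, and the product `C=[CH:9][C:2](C)([OH:3])[CH:6](C)[OH:1]` beside them. Reading the drawings: C2-C9 forms while C6-C9 breaks, which moves the vinyl carbon from the carbon next to the carbonyl group onto the carbonyl carbon itself. C6-O1 forms at the vacated carbon. O1-H1 breaks, O3-H1 forms, and C2-O3 drops to a single bond.

Let us retell the reasoning. The forecaster pictured all of these changes happening at once in a neutral molecule. It reasoned that water would have to give up its own strong bond to hydrogen while the carbon skeleton shifts. The forecaster judged that cleaving an unactivated carbon-carbon single bond should be costly, and it thought that the vinyl group's pi system could soften this by bridging the two carbons. The forecaster therefore expected a very high barrier. It reasoned that the bonds traded should roughly balance in energy, so that the transition state would be balanced between the two ends. The migrating bond was expected to be clearly stretched yet still interacting. The proton was expected to sit roughly midway between the two oxygens.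

Now we turn to the calculation and name the players: partner A is `C=[CH:9][CH:6](C)[C:2](C)=[O:3]`, which bears C2, O3, C6 and C9, and partner B is `[OH2:1]`, which bears O1 and H1. At the saddle point the reacting atoms form a ring of six atoms. We begin with the migrating bond, and the optimised structure has C6-C9 measuring 1.52 Å at the reactant end of the path and C6-C9 measuring 2.14 Å at the transition state. The forecast of 2.05 Å for C6-C9 is 0.09 Å shorter than the calculated value and counts as a hit. Its counterpart on the carbonyl carbon appears as C2-C9 measuring 1.62 Å, on its way to C2-C9 measuring 1.51 Å at the product end of the path.

Next we look at the proton. In the computed geometry we find O1-H1 measuring 1.02 Å at the transition state and O3-H1 measuring 1.60 Å. On that second distance, the forecast of 1.25 Å for O3-H1 is 0.35 Å shorter than the calculated value.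

How far has each bond come? A word on definitions: by bond order is meant the Wiberg bond order in the IAO basis, by charge the IAO charge, at B3LYP-D3(BJ)/def2-SVP. For the carbon pair, C2-C9 has made 75% of its change in bond order at the transition state, and C6-C9 has made 74% of its change in bond order. For the bonds that involve partner B, C6-O1 has made 19% of its change in bond order, O3-H1 has made 20% of its change in bond order and O1-H1 has made 19% of its change in bond order. Over the whole set, on average the several forming and breaking bonds stand at 42% of their change in bond order. As to where that places the saddle point, the blind forecast that the transition state would be central holds: the transition state is central.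

What remains is the height. For the convention, the level is ωB97M-V/def2-TZVP//B3LYP-D3(BJ)/def2-SVP in the gas phase and the energies are given in electronic energy, unless something else is named; a barrier is counted from the separated molecules. Splitting the climb between the two molecules, the electronic distortion energy of partner A at B3LYP-D3(BJ)/def2-SVP in the gas phase, 82.7 kcal/mol, is larger than that of partner B, 1.9 kcal/mol. Against that cost stands an electronic interaction energy of -25.0 kcal/mol between the two distorted partners at the transition state at B3LYP-D3(BJ)/def2-SVP in the gas phase. With the geometry method alone we get a barrier in electronic energy above the separated molecules at B3LYP-D3(BJ)/def2-SVP in the gas phase that comes to 59.5 kcal/mol. The refined energy yields a barrier in electronic energy above the separated molecules at ωB97M-V/def2-TZVP//B3LYP-D3(BJ)/def2-SVP in the gas phase that comes to 66.0 kcal/mol. The blind forecast of 66.0 kcal/mol for the barrier in electronic energy above the separated molecules at ωB97M-V/def2-TZVP//B3LYP-D3(BJ)/def2-SVP in the gas phase is exactly the calculated value and counts as a hit.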